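Read as drawn, `[CH2:9]=[O+:6][O-:8].CO/[CH:7]=[CH:4]\C>>CO[C@H:7]1[CH2:9][O:6][O:8][C@H:4]1C` places a methoxy group on C7 and a methyl group on C4, the two carbons of the alkene, while C9 carries two hydrogens and no other group. C7 and C4 each carry one hydrogen as well, and the methoxy and methyl groups stand cis across the double bond C7-C4 in the drawing. The oxygen of the methoxy group is thus attached directly to a reacting carbon, and the carbon of the methyl group is attached directly to the other. The partner `[CH2:9]=[O+:6][O-:8]` is a chain of three atoms, C9, O6 and O8, with O6 in the middle. It bears a formal positive charge on O6 and a formal negative charge on O8. The alkene `C/C=C\OC` bears no formal charge, and neither does the product `CO[C@H]1COO[C@H]1C`.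

As drawn, from left to right, this step is a 1,3-dipolar cycloaddition of a carbonyl oxide to an alkene.

The two ends of the three-atom chain are C9 and O8, and these are the atoms that meet the alkene. Two bonds form. C9-C7 is the new bond from the carbon end of the chain to the carbon bearing the methoxy group. O8-C4 is the new bond from the oxygen end to the carbon bearing the methyl group. No bond breaks in the drawing. C9-O6 drops to a single bond, and C7-C4 drops to a single bond. O6 and O8 stay bonded to each other, and the formal charges on them are gone in the product.

The product is a five-membered ring of three different kinds of link: two carbon-carbon and carbon-oxygen connections on one side, and an oxygen-oxygen connection opposite. Its ring atoms, in order, are C7, C9, O6, O8 and C4. The methoxy group stays on C7 and the methyl group stays on C4, and both of these carbons are drawn as stereocentres. The drawing fixes these connections and gives neither a length nor an energy. The path examined here passes through the exo transition state, and it was followed from the saddle point down to both ends.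

Counted from the complex of the two partners, the energies are electronic, at B3LYP-D3(BJ)/def2-SVP in the gas phase; how far a bond has come is measured by the share made of its change in Wiberg bond order from end to end of the path. The step has a barrier of 2.2 kcal/mol and a reaction energy of -58.1 kcal/mol. At the saddle point C9-C7 measures 2.41 Å (bond order 0.23) and O8-C4 measures 2.38 Å (bond order 0.19). At the saddle point the two forming bonds have come 19% of their way on the mean; its class, 105 steps computed alike, has a median of 21%, with eight of ten from 18% to 28%: this step lies at the lower edge of that span, within a point of its end. Halved at the median of their reaction energies, -52.4 kcal/mol, these steps show a median of 20% at the saddle points of the more downhill half and of 25% in the other half: in this class the bonds have come less far at the saddle points of the more downhill steps; this step is of the more downhill half. Three classes, computed alike and ordered by their median reaction energies, each with that median and, behind it, the median of how far the bonds have come at its saddle points: this step's own class, 105 steps: -52.4 kcal/mol, 21%; 61 steps of the kind a 1,3-dipolar cycloaddition of a diazo compound to a nitrile: -9.4 kcal/mol, 33%; 60 steps of the kind a four-centre elimination of a hydrogen halide: +14.1 kcal/mol, 50%. In this step's class the bonds have come within 7 points of the class's median in eight of ten or more of the steps: so much to allow for on a next step of the class; less far the more downhill that next step is.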